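Picture a forecaster who had the structures, the bonds that change, the level and the medium in front of it, and who saw no number of the calculation. You can stand in the same place. Here is the drawing: `c1ccc(-[n:1]2[n:2][n:9][c:8](-c3ccccn3)[n:3]2)cc1>>c1ccc([N-:1][N+:3]#[C:8]c2ccccn2)cc1.[N:2]#[N:9]`. The step drawn here, read from left to right, is a loss of dinitrogen from a 2,5-disubstituted tetrazole to a nitrile imine.

What can you read off it? The reactant holds a five-membered ring of four nitrogens and one carbon, with a phenyl group on one nitrogen and a pyridyl group on the carbon. Follow the labels round the ring: N1 carries the phenyl group and is joined to N2 and N3, N2 is joined to N9, and N9 and N3 are both joined to C8, which carries the pyridyl group. Which bonds go? C8-N9 breaks and N1-N2 breaks, so N2 and N9 leave as dinitrogen, joined by a triple bond. What stays behind is the open chain of N1, N3 and C8, drawn with a negative charge on N1, a positive charge on N3 and a triple bond between N3 and C8.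

What did the forecaster make of this? It reasoned that the ring would have to give up its stabilisation and that the product dipole would be costly to reach. It expected help from just two sources: the strong bond in dinitrogen and the entropy freed as two fragments appear. It expected the phenyl group on N1 to spread the growing negative charge and the pyridyl group on C8 to conjugate with the forming triple bond. Both effects should lower the barrier somewhat and should leave the basic picture alone.

And the transition state? The forecaster reasoned that the step would be uphill in enthalpy, so the transition state should sit late. Both breaking bonds should then stretch well beyond their lengths in the ring. The forecaster expected N1-N2 to be the longer of the two, since the departing dinitrogen would gain its triple bond most easily that way. C8-N9 should stay the shorter, because the carbon bearing the pyridyl group would hold on more tightly.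

Now the calculation. Barriers are counted from the reactant at its lowest located minimum; unless something else is named they are given in free energy (harmonic, 1 M), in the gas phase, at ωB97M-V/def2-TZVP//B3LYP-D3(BJ)/def2-SVP.

How do the two ends of the step compare? The calculation has a reaction energy in free energy (harmonic, 1 M) between the separate, relaxed molecules of the two sides at ωB97M-V/def2-TZVP//B3LYP-D3(BJ)/def2-SVP in the gas phase that comes to 7.6 kcal/mol. And how high is the pass between them? The computed step needs a barrier of 42.5 kcal/mol in free energy (harmonic, 1 M) above the reactant at its lowest located minimum at ωB97M-V/def2-TZVP//B3LYP-D3(BJ)/def2-SVP in the gas phase. The blind forecast of 40.0 kcal/mol for the barrier in free energy (harmonic, 1 M) above the reactant at its lowest located minimum at ωB97M-V/def2-TZVP//B3LYP-D3(BJ)/def2-SVP in the gas phase came out 2.5 kcal/mol too low.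

Take C8-N9. The optimised structures have C8-N9 at 1.36 Å at the reactant end of the path and C8-N9 at 1.79 Å at the transition state. The forecast of 1.98 Å for C8-N9 came out 0.19 Å too long. Now the nitrogen-nitrogen bond: the path starts with N1-N2 at 1.34 Å at the reactant end of the path and arrives at N1-N2 at 2.25 Å at the transition state. The forecast of 2.12 Å for N1-N2 came out 0.13 Å too short, which counts as a hit.

One convention comes next. Charges are IAO charges and bond orders are Wiberg bond orders in the IAO basis, at B3LYP-D3(BJ)/def2-SVP. What do the breaking bonds look like at the saddle point? You find C8-N9 with a bond order of 0.52 at the transition state and N1-N2 with a bond order of 0.27. The bond order of N1-N2 at the transition state, 0.27, is smaller than that of C8-N9, 0.52. What of the two bonds that stay? Here you find C8-N3 with a bond order of 1.83 at the transition state and N2-N9 with a bond order of 2.56. The nitrogen bearing the phenyl group has 0.16 e on N1 at the reactant end of the path and -0.16 e on N1 at the transition state.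

Does the path break into stages? Along the path the bonds change in one stage. Along the path C8-N9 lags behind N1-N2. How far has each breaking bond come? C8-N9 stands at 61% of its change in bond order at the transition state, and N1-N2 stands at 79% of its change in bond order. On average the two breaking bonds stand at 70% of their change in bond order. The blind forecast that the transition state would be late holds: the transition state is late.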